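On seeing `N#CC[C:4](=[O:1])[CH2:9][B:7]1OCCCO1>>N#CC[C:4]([O:1][B:7]1OCCCO1)=[CH2:9]`, the forecaster pictured B7 bridging the carbon it is leaving and the oxygen it is approaching. The step drawn here, read from left to right, is a 1,3-shift of boron from carbon to oxygen in an alpha-boryl ketone. The drawing fixes what has to change. In the reactant B7 is bonded to C9, C9 is a methylene carbon bonded to the carbonyl carbon C4, and O1 is the carbonyl oxygen. C4 also carries a cyanomethyl group, and boron carries a cyclic ester with two ring oxygens. In the product O1 links C4 to B7, and C9 is a methylene end of a carbon-carbon double bond. In the same step B7-O1 forms, B7-C9 breaks, C4-O1 drops to a single bond and C9-C4 rises to a double bond. The cyano group and the boron ring are drawn alike on both sides.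

The forecaster pictured the empty orbital of boron meeting a lone pair of O1 as the bond to C9 loosens. The forecaster reasoned that the two ring oxygens would donate into that empty orbital. Such donation should reduce the Lewis acidity of boron, and it should make the carbonyl oxygen bind boron less eagerly. The forecaster expected this to raise the barrier compared with a boron bearing only alkyl groups. The cyanomethyl group would withdraw electrons from C4, and the forecaster judged that it would do little at the migrating end. The forecaster inferred its estimate of the barrier from this weak acidity and from the bridged arrangement. For the driving force, the forecaster reasoned that a much stronger boron-oxygen bond would replace a boron-carbon bond. The step should therefore be clearly exothermic. From that the forecaster concluded that the transition state would be early. Such a structure would leave B7-C9 only moderately stretched from its normal value, and it would leave B7-O1 still long, well above its final value.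

The bond lengths come next, beginning on the carbon side of boron. The optimised path opens with B7-C9 measuring 1.59 Å at the reactant end of the path. Next comes B7-C9 measuring 1.83 Å at the transition state. The forecast of 1.90 Å for B7-C9 turned out 0.07 Å too long, which counts as a hit. The oxygen side of boron has B7-O1 measuring 1.63 Å. The forecast of 1.95 Å for B7-O1 turned out 0.32 Å too long. The new bond then settles with B7-O1 measuring 1.37 Å at the product end of the path.

How far has each bond travelled at the saddle point? By bond order is meant the Wiberg bond order in the IAO basis, by charge the IAO charge, at B3LYP-D3(BJ)/def2-SVP. Around boron, the optimised structure has a B7-O1 bond order of 0.59 at the transition state and a B7-C9 bond order of 0.57. Between the carbon and oxygen atoms of the frame stand a C9-C4 bond order of 1.26 and a C4-O1 bond order of 1.44. Reckoned as progress, B7-O1 has covered 55% of the way to its product bond order, while B7-C9 has covered 38% of the way to its product bond order. At the transition state, B7-C9 is less advanced than B7-O1. The two forming and breaking bonds have made 47% of their change in bond order on average at the transition state, and the computed structure shows a synchronicity of 0.81 at the transition state. The blind forecast that the transition state would be early does not hold: this is a central transition state. The path runs in one stage.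

The charges can be read atom by atom. For B7 the path holds a charge of 0.49 e on B7 at the reactant end of the path and a charge of 0.54 e on B7 at the transition state. For C9 it holds a charge of -0.46 e on C9 at the reactant end of the path and a charge of -0.48 e on C9 at the transition state. For O1 it holds a charge of -0.39 e on O1 at the reactant end of the path and a charge of -0.35 e on O1 at the transition state.

The last question is how high the climb is. Unless something else is named, barriers are counted from the minimum at the reactant end of the path and given in electronic energy, in the gas phase, at ωB97M-V/def2-TZVP//B3LYP-D3(BJ)/def2-SVP. The calculation assigns the step a -7.6 kcal/mol reaction energy at ωB97M-V/def2-TZVP//B3LYP-D3(BJ)/def2-SVP in the gas phase, in electronic energy, between the minima at the two ends of the path. A change of medium comes next. Going from the gas phase to the SMD (solvation model based on density) continuum model of acetonitrile at B3LYP-D3(BJ)/def2-SVP, in electronic energy, moves the barrier, counted from the reactant at its lowest located minimum, by 0.6 kcal/mol: the two values count as about the same. Going from the gas phase to the SMD (solvation model based on density) continuum model of toluene at B3LYP-D3(BJ)/def2-SVP, in electronic energy, moves the barrier, counted from the reactant at its lowest located minimum, by 0.1 kcal/mol: the two values count as about the same. In the calculation, level after level on the same structures (the saddle point and the minima on both sides, from B3LYP-D3(BJ)/def2-SVP), the barrier in electronic energy above the minimum at the reactant end of the path in the gas phase reads 34.3 kcal/mol at B3LYP-D3(BJ)/def2-SVP, 32.3 kcal/mol at M06-2X/6-31G(d), 35.6 kcal/mol at ωB97X-D/6-311+G(d,p), 32.9 kcal/mol at ωB97X-D/def2-SVP and 32.4 kcal/mol at ωB97M-V/def2-TZVP. The blind forecast of 21.0 kcal/mol for the barrier in electronic energy above the minimum at the reactant end of the path at ωB97M-V/def2-TZVP//B3LYP-D3(BJ)/def2-SVP in the gas phase turned out 11.4 kcal/mol too low.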